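`C[c:5]1[n:11][n:6][cH:8][n:10][n:2]1.CC(C)(C)[C:1]#[CH:9]`

Start with what stays the same in both reactions. The ring partner is `C[c:5]1[n:11][n:6][cH:8][n:10][n:2]1` each time: six ring atoms, four of them nitrogen. Its carbon C5 carries a methyl group, and its carbon C8, opposite C5, carries a hydrogen. The other partner is always a terminal alkyne, with a hydrogen on C9 and a group on C1. Here is the reaction as drawn for the tert-butyl member: `C[c:5]1[n:11][n:6][cH:8][n:10][n:2]1.CC(C)(C)[C:1]#[CH:9]>>CC(C)(C)[C:1]1=[CH:9][C@@H:8]2[N:6]=[N:11][C@@:5]1(C)[N:2]=[N:10]2`. What can you read off it? Two bonds form, C5-C1 and C8-C9. In the product, N2-N10 and N11-N6 each rise to a double bond, C1-C9 drops from a triple to a double bond, and the ring's C-N bonds all end as single bonds.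

So what differs? Only the group on C1. The tert-butyl member uses `[CH:9]#[C:1]C(C)(C)C`, and the (trimethylsilyl)methyl member uses `[CH:9]#[C:1]C[Si](C)(C)C`. In the first, C1 is joined to a carbon that bears three methyl groups. In the second, C1 is joined to a methylene carbon that bears the silicon. C1 gains a bond, and that places the change directly on a reacting atom.

This leaves you with some open questions. What happens to the barrier? How far has the bond at C1 come at the transition state? What about the bond at the other alkyne carbon? And where does the step end?

Begin with the energy, and take this convention for it: unless something else is named, barriers are counted from the separated molecules and given in electronic energy, in the gas phase, at ωB97M-V/def2-TZVP//B3LYP-D3(BJ)/def2-SVP. How high are the two barriers? Setting the two groups side by side, going from the tert-butyl member to the (trimethylsilyl)methyl member lowers the barrier in electronic energy above the separated molecules at ωB97M-V/def2-TZVP//B3LYP-D3(BJ)/def2-SVP in the gas phase by 5.4 kcal/mol, from 24.1 kcal/mol to 18.7 kcal/mol.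

Now look at each transition state, and judge its character for yourself. You need one definition here: bond orders are Wiberg bond orders in the IAO basis, at B3LYP-D3(BJ)/def2-SVP. Where on the path does each saddle point stand? The transition state is early in both members.

The bond to ask about next is C5-C1, on the very atom that carries the group. Then comes C8-C9, at its alkyne neighbour. How far has each of them come, member against member? The two members are about the same in the mean share of their change in bond order that the two forming bonds have made, the share of its change in bond order that C5-C1 has made and the share of its change in bond order that C8-C9 has made, all at the transition state.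

Within the tert-butyl member, which of the two new bonds has come further? At the transition state of the tert-butyl member, C8-C9 is further along than C5-C1. And how evenly do the two new bonds develop in each member? Placing the members side by side, the synchronicity at the transition state of the (trimethylsilyl)methyl member, 0.79, is larger than that at the transition state of the tert-butyl member, 0.71.

Where does the step end? The products are `CC(C)(C)C1=C[C@H]2N=N[C@]1(C)N=N2` and `C[Si](C)(C)CC1=C[C@H]2N=N[C@]1(C)N=N2`, and for these two, the reaction energy in electronic energy between the separate, relaxed molecules of the two sides at ωB97M-V/def2-TZVP//B3LYP-D3(BJ)/def2-SVP in the gas phase for the (trimethylsilyl)methyl member, -38.8 kcal/mol, is lower than that for the tert-butyl member, -35.4 kcal/mol.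

A last comparison, for you to set beside the barriers you have met: the barrier in electronic energy above the separated molecules at B3LYP-D3(BJ)/def2-SVP in the gas phase for the (trimethylsilyl)methyl member, 13.2 kcal/mol, is lower than that for the tert-butyl member, 18.9 kcal/mol.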